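Which bonds have to be made and broken between the labelled atoms of `C[C@@H:1]1[CH:3]=[C:9](C2CC2)[CH2:4][S:5]1(=O)=O>>C/[CH:1]=[CH:3]/[C:9](C1CC1)=[CH2:4].O=[S:5]=O`? The step drawn here, read from left to right, is a cheletropic loss of sulfur dioxide from a 3-sulfolene to a diene. Look at the reactant and you find a five-membered ring of four carbons and one sulfur: C1, C3, C9, C4 and S5, closed by the bond from S5 back to C1. What does each ring atom carry? S5 bears two oxygens, each drawn with a double bond, and it keeps both of them throughout. C1 bears a methyl group and one hydrogen, and it is a stereocentre as drawn. C3 bears one hydrogen and is joined to C9 by the ring's double bond. C9 bears the cyclopropyl group. C4 is a methylene carbon between C9 and S5. Now, which bonds change? S5 is held in the ring by two carbon-sulfur bonds, and both go: C1-S5 breaks and C4-S5 breaks in the same step. No bond joins two atoms that were apart; the other three changes lie along the carbon chain C1, C3, C9, C4. C3-C9 drops to a single bond, C1-C3 rises to a double bond, and C9-C4 rises to a double bond. What is new on the right? S5 leaves with its two oxygens as sulfur dioxide, and the new open chain has C1-C3 drawn trans, with C4 a terminal methylene and C1 no stereocentre any more. The cyclopropyl ring on C9 stays intact. On geometries from B3LYP-D3(BJ)/def2-SVP throughout: electronic energies in the gas phase, with barriers from the reactant at its lowest located minimum. This step's barrier is 30.8 kcal/mol at M06-2X/def2-TZVP and 32.8 kcal/mol at ωB97M-V/def2-TZVP: it moves by +2.0 kcal/mol. Over 477 steps of the class, computed alike, that change has a median of +2.1 kcal/mol; its middle eight tenths run from +1.7 kcal/mol to +2.7 kcal/mol: this step lies inside that span. What to allow for on a next step of this class computed alike: 0.6 kcal/mol around the barrier at M06-2X/def2-TZVP with the class's median added, as in eight of ten or more of these steps. For this step the sum is 32.9 kcal/mol and the barrier at ωB97M-V/def2-TZVP 32.8 kcal/mol: 0.1 kcal/mol apart, within the allowance.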